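`FC(F)(F)[C:6]#[N+:3][O-:8].O=C1C=CC(=O)[CH:7]=[C:9]1Br`

Start with what sits where. All four members use the same nitrile oxide, `[O-:8][N+:3]#[C:6]C(F)(F)F`: C6 carries the trifluoromethyl group and is triple-bonded to N3, and N3 carries O8. The other partner is a quinone ring. Its reacting double bond is C7-C9, C7 bears a hydrogen, C9 bears the group that varies, and each of the two is joined to a ring carbonyl carbon.

The bromo member as drawn, with labels: `FC(F)(F)[C:6]#[N+:3][O-:8].O=C1C=CC(=O)[CH:7]=[C:9]1Br>>O=C1C=CC(=O)[C@H:7]2[C:6](C(F)(F)F)=[N:3][O:8][C@@:9]12Br`. Two bonds form, C6-C7 and O8-C9. C7-C9 drops to a single bond, and C6-N3 goes from triple to double as drawn. At the transition state the reacting atoms make a ring of five atoms, in all four members. In the drawn product a new five-membered ring holding C6, N3, O8, C9 and C7 is fused to the six-membered ring, which keeps both ring carbonyls and its other double bond. C9 ends up bonded to O8, C7, a ring carbonyl carbon and the varying group.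

What differs, then, sits directly on a reacting atom: on the carbon that O8 has to reach, one bond away from C7. Grouping is easy. Three members put a single halogen atom on C9: `O=C1C=CC(=O)[C:9](Br)=[CH:7]1` has bromine, `O=C1C=CC(=O)[C:9](F)=[CH:7]1` has fluorine and `O=C1C=CC(=O)[C:9](Cl)=[CH:7]1` has chlorine. The fourth, `COC(=O)[C:9]1=[CH:7]C(=O)C=CC1=O`, joins C9 to the carbonyl carbon of a methoxycarbonyl group.

What would one guess from the drawings alone? The forecaster reasoned that the ranking would come from what the group does to the double bond and how much room it leaves around C9. It reasoned that the trifluoromethyl group would make the nitrile oxide strongly electron-poor. It reasoned that the quinone would then react through its filled orbital. The forecaster expected a halogen on C9 to push density onto C7 through its lone pairs, and that push should lower the barrier. Lone-pair donation was expected to weaken from fluorine through chlorine to bromine. The forecaster thought that fluorine would also leave the approaching oxygen the most room. Bromine, the largest of the three, was expected to sit highest among the halogens. The forecaster argued that the ester group would draw density out of the double bond and that its broad planar shape would get in the way of the incoming oxygen. The forecaster expected that the barriers would rise in the order fluoro member, chloro member, bromo member, methoxycarbonyl member.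

Time for energies. The level is ωB97M-V/def2-TZVP//B3LYP-D3(BJ)/def2-SVP in the gas phase and the energies are given in electronic energy, unless something else is named; a barrier is counted from the separated molecules. On the barriers themselves, the blind forecast that the barriers would rise in the order the fluoro member, the chloro member, the bromo member and the methoxycarbonyl member does not hold: in rising order of the barrier in electronic energy above the separated molecules at ωB97M-V/def2-TZVP//B3LYP-D3(BJ)/def2-SVP in the gas phase: the methoxycarbonyl member, 8.4 kcal/mol; the bromo member, 11.0 kcal/mol, and the chloro member, 11.1 kcal/mol, and the fluoro member, 11.3 kcal/mol, about the same. Across the four, the calculation finds a range of 2.9 kcal/mol between the lowest and the highest value of the barrier in electronic energy above the separated molecules at ωB97M-V/def2-TZVP//B3LYP-D3(BJ)/def2-SVP in the gas phase in the series.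

Does the reaction energy go along with the barrier here? In the calculation, in rising order of the reaction energy in electronic energy between the separate, relaxed molecules of the two sides at ωB97M-V/def2-TZVP//B3LYP-D3(BJ)/def2-SVP in the gas phase: the fluoro member, -51.1 kcal/mol; the methoxycarbonyl member, -47.4 kcal/mol; the chloro member, -45.8 kcal/mol, and the bromo member, -45.6 kcal/mol, about the same.

Next, the geometry of the saddle points, one forming bond at a time. In rising order of the length of C6-C7 at the transition state: the methoxycarbonyl member, 2.10 Å, and the bromo member, 2.11 Å, and the chloro member, 2.11 Å, about the same; the fluoro member, 2.15 Å. For the second forming bond, in rising order of the length of O8-C9 at the transition state: the fluoro member, 2.42 Å, and the methoxycarbonyl member, 2.42 Å, about the same; the bromo member, 2.48 Å, and the chloro member, 2.48 Å, about the same.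

Lengths alone leave open how far each bond has come, and for that I need bond orders. Here, by bond order is meant the Wiberg bond order in the IAO basis, at B3LYP-D3(BJ)/def2-SVP. The overall position on the path is simple: the transition state is early in all four members.

Now member by member, in the order I drew them. C6-C7 has covered 34% of the way to its product bond order at the transition state of the bromo member, and O8-C9 has covered 17% of the way to its product bond order. Fluorine on C9 is the next case: C6-C7 has covered 32% of the way to its product bond order at the transition state of the fluoro member, and O8-C9 has covered 18% of the way to its product bond order. With chlorine on C9, at the transition state of the chloro member, O8-C9 is less advanced than C6-C7. The chloro figures are worth writing down: C6-C7 has covered 34% of the way to its product bond order at the transition state of the chloro member, and O8-C9 has covered 17% of the way to its product bond order. Then the ester group: C6-C7 has covered 34% of the way to its product bond order at the transition state of the methoxycarbonyl member, and O8-C9 has covered 19% of the way to its product bond order.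

Two averages to keep for comparison: on average the two forming bonds stand at 25% of their change in bond order at the transition state of the fluoro member, and on average the two forming bonds stand at 27% of their change in bond order at the transition state of the methoxycarbonyl member.

One last quantity: how evenly do the two new bonds share the change? The calculation has a synchronicity of 0.67 at the transition state of the bromo member and a synchronicity of 0.67 at the transition state of the chloro member. Beside those stand a synchronicity of 0.72 at the transition state of the fluoro member and a synchronicity of 0.71 at the transition state of the methoxycarbonyl member.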